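Exam question: follow the step `O=c1o[cH:7][cH:9][cH:2][cH:5]1.CC(=O)O[CH:8]=[C:4](C)C>>CC(=O)O[C@H:8]1[C@H:5]2C(=O)O[C@H:7]([CH:9]=[CH:2]2)[C:4]1(C)C` along its path from the reactant end to the product end, and state where the transition state lies and how high the barrier stands.

The answer starts from the two structures. The ring compound `O=c1o[cH:7][cH:9][cH:2][cH:5]1` is a six-membered ring with one ring oxygen and one carbonyl group, and the ring oxygen and the carbonyl carbon are bonded to each other. C7 sits directly on the ring oxygen, C5 sits directly on the carbonyl carbon, and C9 and C2 link C7 to C5 through the rest of the ring. Each of these four carbons carries one hydrogen. The open-chain compound `CC(=O)O[CH:8]=[C:4](C)C` has a carbon-carbon double bond between C8 and C4. C8 carries the acetoxy group and one hydrogen, and C4 carries two methyl groups.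

In the product `CC(=O)O[C@H:8]1[C@H:5]2C(=O)O[C@H:7]([CH:9]=[CH:2]2)[C:4]1(C)C`, C5-C8 and C7-C4 are new bonds. C8 with its acetoxy group ends up on C5, the carbon beside the carbonyl carbon, and C4 with its two methyl groups ends up on C7, the carbon beside the ring oxygen. C5 and C7 stay linked through the carbonyl carbon and the ring oxygen, which now form a bridge. C8-C4 drops to a single bond, C5-C2 drops to a single bond, C9-C7 drops to a single bond, and C2-C9 rises to a double bond.

The step drawn here, read from left to right, is a Diels-Alder reaction of a 2-pyrone with an alkene.

The path has a single stage.

From here on the account needs energies and bond orders. The level is B3LYP-D3(BJ)/def2-SVP in the gas phase and the energies are given in electronic energy, unless something else is named; a barrier is counted from the complex of the two partners. Bond orders are Wiberg bond orders in the IAO basis.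

The atoms to watch along the path are C5 and C8, and C7 and C4. At 3% of the stretch of the path in which the bonds change the electronic energy at B3LYP-D3(BJ)/def2-SVP in the gas phase is 12.1 kcal/mol above the complex of the two partners, with C5-C8 at 2.73 Å (bond order 0.05), C7-C4 at 2.59 Å (0.06).

Where does the transition state lie? The transition state lies at 45% of the stretch of the path in which the bonds change.

How far have the two forming bonds come there? The two forming bonds have made 42% of their change in bond order at the transition state, on average: by that measure (under 40% early, over 60% late) it is central; where it lies on the way, in per cent of the stretch, is another measure.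

How high is the barrier? The calculation finds a barrier in electronic energy above the complex of the two partners at B3LYP-D3(BJ)/def2-SVP in the gas phase that comes to 26.0 kcal/mol, with a barrier in electronic energy above the complex of the two partners at ωB97M-V/def2-TZVP//B3LYP-D3(BJ)/def2-SVP in the gas phase that comes to 28.1 kcal/mol beside it.

C5-C8 and C7-C4 are again the bonds to read at the next point. At 73% of the stretch of the path in which the bonds change the electronic energy at B3LYP-D3(BJ)/def2-SVP in the gas phase is 13.3 kcal/mol above the complex of the two partners, with C5-C8 at 2.08 Å (bond order 0.65), C7-C4 at 1.72 Å (0.83). At 73% of that stretch the path is not yet at its end: the energy there lies 25.9 kcal/mol above the minimum at the product end of the path. The step has a reaction energy in electronic energy between the minima at the two ends of the path at B3LYP-D3(BJ)/def2-SVP in the gas phase that comes to -12.6 kcal/mol. B3LYP-D3(BJ)/def2-SVP puts this step's reaction energy too high: on the same geometries ωB97M-V/def2-TZVP gives -21.4 kcal/mol.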